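`CC(N)(C[CH:1](C)C)[CH:6]=[O:4]>>CC1(N)C[C:1](C)(C)[CH:6]1[OH:4]` is the first reaction and `C[C:8]1=[C:5](N)N[CH2:7][C:12]1=[O:2]>>C[C:8](=[C:12]=[O:2])[C@@:5]1(N)N[CH2:7]1` is the second reaction. Question to carry through these notes: when two barriers are followed from electronic energy to free energy, do they stay in the same order and at the same distance from each other?

Start with the first reaction and read its starting material, `CC(N)(C[CH:1](C)C)[CH:6]=[O:4]`. It is an open-chain aldehyde. The formyl carbon is C6 and its oxygen is O4. C6 hangs on a quaternary carbon that also bears a methyl group, a primary amino group and a methylene group. That methylene group leads on to C1, a tertiary carbon with two methyl groups and one hydrogen, H1. Along the chain, two carbons lie between C1 and C6: the methylene carbon and the quaternary carbon. Now the changes. C1-H1 breaks. O4-H1 forms, which puts the hydrogen on what was the carbonyl oxygen. C1-C6 forms, and the chain is tied into a ring. C6-O4 drops to a single bond. At the transition state the reacting atoms C1, H1, O4 and C6 form a ring of four atoms. The product is `CC1(N)C[C:1](C)(C)[CH:6]1[OH:4]`. It is a cyclobutanol, with a four-membered ring made of carbon alone. Going round that ring: the carbon with the hydroxyl group, the carbon with the two methyl groups, the methylene carbon, and the carbon with the methyl and amino groups. New at the end are the ring and the hydroxyl group. Gone are the aldehyde group and the hydrogen on the tertiary carbon.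

Now the second reaction, starting from `C[C:8]1=[C:5](N)N[CH2:7][C:12]1=[O:2]`. This molecule is already cyclic: a five-membered ring of four carbons and one nitrogen. Going round it by label: C8 bears a methyl group and is double-bonded to C5. C5 bears a primary amino group and is bonded to the ring nitrogen, which carries one hydrogen. The nitrogen is bonded to the methylene carbon C7, C7 to the carbonyl carbon C12 with its oxygen O2, and C12 is bonded back to C8. The changes: C7-C12 breaks, which opens the ring. C7-C5 forms. C5-C8 drops to a single bond. C12-C8 rises to a double bond. At the transition state four of the five named atoms form a ring, and outside it lies C12-O2, which is drawn double on both sides and changes only in its computed bond order. The product is `C[C:8](=[C:12]=[O:2])[C@@:5]1(N)N[CH2:7]1`. It holds an aziridine, a three-membered ring of two carbons and one nitrogen. C5 sits in that ring, keeps its amino group, and is drawn as a stereocentre. On C5 hangs a ketene unit: C8, still with its methyl group, double-bonded to C12, and C12 double-bonded to O2. New at the end are the aziridine and the ketene. Gone is the five-membered ring.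

Side by side, off the drawings. Both molecules carry a primary amino group, a methyl group on a carbon next to it or one bond away, and a carbonyl group that takes part. Both products hold a ring that the starting material lacked. Differences are many. One starting material is a saturated open chain, the other an unsaturated ring with nitrogen in it. One carbonyl oxygen ends in a hydroxyl group, the other stays doubly bonded to carbon. One product ring is all carbon, the other holds nitrogen. Where do hydrogen atoms stand among the bonds that form or break, and how many molecules go in and come out? On that count, one or more of the bonds that form or break in the first reaction end at a hydrogen atom, in the second reaction none does; both start from one molecule and end as one.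

Now the energies.

The level is ωB97M-V/def2-TZVP on geometries from B3LYP-D3(BJ)/def2-SVP in the gas phase throughout; each barrier is counted from the minimum at the reactant end of the path. The frequencies at B3LYP-D3(BJ)/def2-SVP give the zero-point and thermal terms; the temperature is 298.15 K. For the first reaction, in kcal/mol: 82.1 in electronic energy, 79.0 with zero-point energy, 78.5 as an enthalpy, 80.5 as a free energy (harmonic, 1 atm), 79.8 as a free energy (low modes after Grimme, 1 M). For the second reaction, in kcal/mol: 81.6 in electronic energy, 78.6 with zero-point energy, 78.9 as an enthalpy, 78.3 as a free energy (harmonic, 1 atm), 78.3 as a free energy (low modes after Grimme, 1 M).

What does zero-point energy do to each barrier? In the calculation, zero-point energy shifts the first reaction's barrier by -3.1 kcal/mol and the second's by -3.0 kcal/mol: the two steps are about the same. The next step to look at runs from enthalpy to free energy: from enthalpy to free energy (harmonic, 1 atm) the first reaction's barrier shifts by +2.0 kcal/mol and the second reaction's by -0.6 kcal/mol; 2.6 kcal/mol lies between the two steps, and the higher one is the first reaction's. How do the two zero-point steps sit among other computed reactions of their kinds? The first reaction's zero-point step, -3.1 kcal/mol, lies between the first and the last tenth of the 2,900 computed reactions from one molecule with a hydrogen among the atoms whose bonds form or break: median -3.7 kcal/mol, first and last tenth -5.5 kcal/mol and -2.6 kcal/mol. Among the 4,051 computed reactions from one molecule with no hydrogen among the atoms whose bonds form or break the zero-point step has a median of -1.8 kcal/mol and its first and last tenth at -3.3 kcal/mol and -0.8 kcal/mol: the second reaction's, -3.0 kcal/mol, lies between these two tenths. Standard state next. Moving the standard state from 1 atm to 1 M leaves both free-energy barriers as they are: in each reaction one species goes in and one saddle point comes out. Back to the opening question: in electronic energy the two barriers lie within 1.0 kcal/mol of each other; in free energy (low modes after Grimme, 1 M) the first reaction's is the higher by 1.5 kcal/mol. A final note on the zero-point steps: this pair's two zero-point steps are about the same; in 81 of 100 pairs of this kind the zero-point step is the lower where a hydrogen is among the atoms whose bonds form or break.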